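At the reactant end of the path stand two separate molecules, `O1[CH2:6][CH:2]1[OH:8]` and `[N:9]#[N:5]`. The oxygen-containing molecule is a three-membered ring of one oxygen and the carbons C6 and C2. C6 is a methylene carbon, and C2 carries a hydroxyl group made of O8 and H8. The other molecule is N9 joined to N5 by a triple bond. The product is `O([CH2:6]/[N:9]=[N:5]\[H])[CH:2]=[O:8]`, an open chain in which C6 is bonded to N9, N5 carries the former H8, and C2 is a formyl carbon still attached to the former ring oxygen.

Setting the drawn structures side by side gives the list of changes. C6-N9 forms and N5-H8 forms. O8-H8 breaks and C6-C2 breaks, so the small ring opens at its carbon-carbon edge while the ring oxygen keeps both of its carbons. C2-O8 rises to a double bond, and N9-N5 drops to a double bond. The reacting atoms H8, O8, C2, C6, N9 and N5 form a ring of six atoms at the transition state.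

Three questions remain open. How high does the energy stand along the way? Where on the path does the transition state lie? Do the transfer of H8 and the opening of the small ring go together or one after the other?

Two conventions come in here: energies are given in electronic energy at B3LYP-D3(BJ)/def2-SVP in the gas phase, unless something else is named, and a barrier is counted from the complex of the two partners; by bond order is meant the Wiberg bond order in the IAO basis, by charge the IAO charge.

The place to look in the middle of the path is H8, which sits between O8 and N5, and beside it the ring edge between C6 and C2. In the computed path, at 50% of the stretch of the path in which the bonds change the electronic energy at B3LYP-D3(BJ)/def2-SVP in the gas phase is 59.6 kcal/mol above the complex of the two partners, with N5-H8 at 1.33 Å (bond order 0.37), C6-N9 at 2.06 Å (0.31), O8-H8 at 1.16 Å (0.50), C6-C2 at 1.84 Å (0.59).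

As for the top of the path, the transition state comes at 59% of the stretch of the path in which the bonds change. The optimised saddle point corresponds to a 65.6 kcal/mol barrier in electronic energy above the complex of the two partners at B3LYP-D3(BJ)/def2-SVP in the gas phase. A single-point energy on the same geometry gives a 79.6 kcal/mol barrier in electronic energy above the complex of the two partners at ωB97M-V/def2-TZVP//B3LYP-D3(BJ)/def2-SVP in the gas phase.

Beyond the saddle point the thing to inspect is the contact between C6 and N9, along with what remains of the two old bonds. There, at 74% of the stretch of the path in which the bonds change the electronic energy at B3LYP-D3(BJ)/def2-SVP in the gas phase is 61.8 kcal/mol above the complex of the two partners, with N5-H8 at 1.06 Å (bond order 0.77), C6-N9 at 1.85 Å (0.72), O8-H8 at 1.62 Å (0.11), C6-C2 at 2.05 Å (0.15).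

What remains is the question of sequence for the hydrogen transfer and the ring opening, and the calculation finds that along the path N5-H8 and C6-C2 change together.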